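In `CCC[NH2+:9][BH3-:8].C1CC1[N:6]=[CH2:1]>>CCC[NH:9][BH2:8].C1CC1[NH:6][CH3:1]`, the bonds to be made are H9-N6 and H8-C1, and those to be broken are H9-N9 and B8-H8. The step drawn here, read from left to right, is a transfer of two hydrogens from an amine borane to an imine. The amine borane joins N9 to B8. N9 bears a formal positive charge and carries a propyl chain, H9 and one further hydrogen; B8 bears a formal negative charge and carries H8 and two further hydrogens. The imine has a methylene end at C1, double-bonded to N6, and N6 carries a cyclopropyl group and no hydrogen. H8 passes from B8 to C1, which becomes a methyl carbon with three hydrogens. H9 passes from N9 to N6, which then carries the former H9, C1 and the cyclopropyl group. C1-N6 drops to a single bond. In the product of the amine borane, N9 carries one hydrogen and the propyl chain, B8 carries two hydrogens, and both atoms are drawn free of formal charge. The barriers told here are electronic energies, all at B3LYP-D3(BJ)/def2-SVP; a solvent model enters by single points alone, on the geometries optimised in the gas phase; the zero of every barrier is the separated molecules. This step's barrier stands at 6.4 kcal/mol in the gas phase and at 11.5 kcal/mol in a conductor-like polarizable continuum model of toluene: a change of +5.1 kcal/mol. Across the 122 steps counted in this class, the median shift of the barrier is +5.2 kcal/mol; eight of ten lie between +3.7 kcal/mol and +6.1 kcal/mol; this step belongs to those counted and lies within that span. Turning to a further step of this class, the barrier in the conductor-like model of toluene is estimated as the one in the gas phase plus 5.2 kcal/mol; the margin that goes with the estimate is 1.5 kcal/mol, the span's greatest distance from the median; the margin takes up the spread of the shift: how near a continuum model comes to a real solvent is another matter. This step's barrier by the rule is 6.4 kcal/mol plus 5.2 kcal/mol, which is 11.6 kcal/mol; the barrier computed in the conductor-like model of toluene is 11.5 kcal/mol; the gap, 0.1 kcal/mol, lies inside the margin; had nothing been added, 5.1 kcal/mol would lie between the two. B3LYP-D3(BJ)/def2-SVP puts this step's gas-phase barrier too low: on the same geometries ωB97M-V/def2-TZVP gives 15.1 kcal/mol.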